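Notes to self on `C[C:2]1=[N:5]N[C:7](O)=[N:1]C1>>C[C:2]12C[N:1]1[C:7]1(O)N[N:5]12`. Start with what the drawing shows. The reactant `C[C:2]1=[N:5]N[C:7](O)=[N:1]C1` is a six-membered ring. C2 carries a methyl group, is double-bonded to N5, and has the ring methylene as its other neighbour. N5 is bonded on to a nitrogen bearing a hydrogen, and that nitrogen leads to C7. C7 carries the hydroxyl group and is double-bonded to N1. N1 connects back to the methylene, which closes the ring.

So the ring holds two carbon-nitrogen double bonds, placed across from each other. In the product `C[C:2]12C[N:1]1[C:7]1(O)N[N:5]21` they have been joined crosswise. C7-N5 forms and C2-N1 forms. C7-N1 drops to a single bond, and C2-N5 drops to a single bond. At the saddle point the reacting atoms C2, N5, C7 and N1 form a ring of four atoms. Reading the product as drawn: C2, the methylene and N1 sit in a three-membered ring, and C7, the nitrogen with the hydrogen and N5 sit in another. The methyl group stays on C2 and the hydroxyl group stays on C7.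

Open questions before any energy goes in. How high is the barrier for closing two bonds across the ring? What does the product cost against the reactant? And how much does each answer move when the level is changed while the structures are kept?

Convention for everything below: unless something else is named, an energy here is an electronic energy at B3LYP-D3(BJ)/def2-SVP in the gas phase, and a barrier is counted from the minimum at the reactant end of the path.

For the climb at the geometry's own level, the calculation gives a barrier in electronic energy above the minimum at the reactant end of the path at B3LYP-D3(BJ)/def2-SVP in the gas phase that comes to 103.1 kcal/mol. The product end comes with a reaction energy of 85.6 kcal/mol in electronic energy between the minima at the two ends of the path at B3LYP-D3(BJ)/def2-SVP in the gas phase.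

Next level by name, single points on the same structures. Here the result is a barrier in electronic energy above the minimum at the reactant end of the path at B3LYP/def2-SVP//B3LYP-D3(BJ)/def2-SVP in the gas phase that comes to 102.7 kcal/mol. As for the shift, going from B3LYP-D3(BJ)/def2-SVP to B3LYP/def2-SVP//B3LYP-D3(BJ)/def2-SVP, in electronic energy in the gas phase, moves the barrier, counted from the minimum at the reactant end of the path, by 0.5 kcal/mol, which counts as about the same. The two ends are separated by a reaction energy of 85.1 kcal/mol in electronic energy between the minima at the two ends of the path at B3LYP/def2-SVP//B3LYP-D3(BJ)/def2-SVP in the gas phase.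

Then the next name in the row. The saddle point now stands at a barrier in electronic energy above the minimum at the reactant end of the path at M06-2X/def2-TZVP//B3LYP-D3(BJ)/def2-SVP in the gas phase that comes to 95.2 kcal/mol. Against the starting level, going from B3LYP-D3(BJ)/def2-SVP to M06-2X/def2-TZVP//B3LYP-D3(BJ)/def2-SVP, in electronic energy in the gas phase, lowers the barrier, counted from the minimum at the reactant end of the path, by 8.0 kcal/mol. For the product I note a reaction energy of 75.9 kcal/mol in electronic energy between the minima at the two ends of the path at M06-2X/def2-TZVP//B3LYP-D3(BJ)/def2-SVP in the gas phase.

Final level. The single points yield a barrier in electronic energy above the minimum at the reactant end of the path at ωB97M-V/def2-TZVP//B3LYP-D3(BJ)/def2-SVP in the gas phase that comes to 94.2 kcal/mol, and the product side has a reaction energy of 76.8 kcal/mol in electronic energy between the minima at the two ends of the path at ωB97M-V/def2-TZVP//B3LYP-D3(BJ)/def2-SVP in the gas phase. For the comparison with the geometry's own level, going from B3LYP-D3(BJ)/def2-SVP to ωB97M-V/def2-TZVP//B3LYP-D3(BJ)/def2-SVP, in electronic energy in the gas phase, lowers the barrier, counted from the minimum at the reactant end of the path, by 9.0 kcal/mol.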